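`Fc1cccc([C:8](=[CH:5]/[CH:1]=[CH2:2])/[CH:4]=[CH:10]\[CH3:11])c1`

What surrounds the hydrogen that moves? The reactant `C=C/C=C(\C=C/C)c1cccc(F)c1` ends in a methyl group, C11, and H11 is one of its hydrogens. C11 is bonded to C10, C10 is double-bonded to C4, and C4 is bonded to C8. C8 carries the fluorophenyl ring and is double-bonded to C5. C5 in turn carries a vinyl group, C1-C2, whose methylene end is C2.

Where can H11 go? Two paths leave this reactant, and each breaks H11-C11. On the one-five hydrogen shift to E-alkene path, H11-C5 forms: `C=C/[CH:5]=[C:8](c1cccc(F)c1)\[CH:4]=[CH:10]/[CH3:11]>>C=C[CH2:5]/[C:8](c1cccc(F)c1)=[CH:4]\[CH:10]=[CH2:11]`. Here C11-C10 and C4-C8 each rise to a double bond, while C10-C4 and C8-C5 each drop to a single bond. The product is `[CH2:11]=[CH:10]/[CH:4]=[C:8](\[CH2:5]C=C)c1cccc(F)c1`, with its vinyl group now cut off from the rest of the chain by C5.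

On the one-seven hydrogen shift to EZ-alkenes path, H11-C2 forms instead: `Fc1cccc([C:8](=[CH:5]/[CH:1]=[CH2:2])/[CH:4]=[CH:10]\[CH3:11])c1>>Fc1cccc([C:8](/[CH:5]=[CH:1]\[CH3:2])=[CH:4]/[CH:10]=[CH2:11])c1`. Here C11-C10, C4-C8 and C5-C1 each rise to a double bond, while C10-C4, C8-C5 and C1-C2 each drop to a single bond. The product is `C=C/C=C(\C=C/C)c1cccc(F)c1`.

Which path should have the lower barrier? The forecaster reasoned that the one-five shift would have a long carbon-hydrogen distance to bridge. It reasoned that the one-five product would lose some conjugation. The forecaster pictured the chain from C11 to C2 curling into a flexible helix for the one-seven shift. It reasoned that the one-seven product would keep full conjugation. The forecaster expected that the one-seven path would have the lower barrier. It guessed a figure for the gap between the two.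

Unless something else is named, an energy here is an electronic energy at ωB97M-V/def2-TZVP on geometries from B3LYP-D3(BJ)/def2-SVP in the gas phase, and a barrier is counted from the reactant at its lowest located minimum. The blind forecast that the one-seven hydrogen shift to EZ-alkenes path would have the lower barrier holds: the barrier in electronic energy above the reactant at its lowest located minimum at ωB97M-V/def2-TZVP//B3LYP-D3(BJ)/def2-SVP in the gas phase on the one-seven hydrogen shift to EZ-alkenes path, 27.3 kcal/mol, is lower than that on the one-five hydrogen shift to E-alkene path, 40.7 kcal/mol. On the size of the separation, the blind forecast of 8.0 kcal/mol for the gap by which the one-seven hydrogen shift to EZ-alkenes path would lie below the other, both barriers taken in electronic energy above the reactant at its lowest located minimum at ωB97M-V/def2-TZVP//B3LYP-D3(BJ)/def2-SVP in the gas phase, came out 5.4 kcal/mol too small.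

How wide is that separation? In the calculation, the barrier in electronic energy above the reactant at its lowest located minimum at ωB97M-V/def2-TZVP//B3LYP-D3(BJ)/def2-SVP in the gas phase of the one-five hydrogen shift to E-alkene path lies 13.4 kcal/mol above that of the one-seven hydrogen shift to EZ-alkenes path. The one-seven hydrogen shift to EZ-alkenes path is favoured over the one-five hydrogen shift to E-alkene path, of the paths computed.

What do the two transition states look like? Bond orders are Wiberg bond orders in the IAO basis and charges are IAO charges, at B3LYP-D3(BJ)/def2-SVP. The saddle point of the one-five path shows lengths of 1.46 Å for H11-C5 and 1.41 Å for H11-C11 at the transition state of the one-five hydrogen shift to E-alkene path. As for progress there, at the transition state of the one-five hydrogen shift to E-alkene path, H11-C11 and H11-C5 are about equally far along. The optimised saddle point of the one-seven path has lengths of 1.37 Å for H11-C2 and 1.38 Å for H11-C11 at the transition state of the one-seven hydrogen shift to EZ-alkenes path. Its two bonds give the same kind of answer: H11-C11 and H11-C2 are about equally far along at the transition state of the one-seven hydrogen shift to EZ-alkenes path. Along the whole reaction coordinate, the transition state is central in both paths.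

And the charges? The two paths are about the same in the charge on H11 and the charge on C11, all at the transition state. For the carbons that receive H11, the computed structures have a charge of -0.21 e on C5 at the transition state of the one-five hydrogen shift to E-alkene path and a charge of -0.33 e on C2 at the transition state of the one-seven hydrogen shift to EZ-alkenes path.

What of the two products? The reaction energy in electronic energy between the separate, relaxed molecules of the two sides at ωB97M-V/def2-TZVP//B3LYP-D3(BJ)/def2-SVP in the gas phase on the one-seven hydrogen shift to EZ-alkenes path, 0.0 kcal/mol, is lower than that on the one-five hydrogen shift to E-alkene path, 4.1 kcal/mol.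

One question remains: how high do the two barriers come out at the level of the geometries themselves? The barrier in electronic energy above the reactant at its lowest located minimum at B3LYP-D3(BJ)/def2-SVP in the gas phase on the one-seven hydrogen shift to EZ-alkenes path, 20.8 kcal/mol, is lower than that on the one-five hydrogen shift to E-alkene path, 37.6 kcal/mol.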